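`[N-:2]=[N+:7]=[O:5].CC(=O)O[CH:1]=[C:3](C)C`

An acetoxy group and one hydrogen sit on C1, two methyl groups sit on C3, and these two carbons share the double bond of the alkene in `[N-:2]=[N+:7]=[O:5].CC(=O)O[CH:1]=[C:3](C)C>>CC(=O)O[C@H:1]1[O:5][N:7]=[N:2][C:3]1(C)C`. As drawn, from left to right, this step is a 1,3-dipolar cycloaddition of nitrous oxide to an alkene.

What is each molecule? The alkene `CC(=O)O[CH:1]=[C:3](C)C` is an enol ester: C1 carries the single-bonded oxygen of the ester group, and C3 carries nothing but its two methyl groups and C1. The partner `[N-:2]=[N+:7]=[O:5]` is a chain of three atoms, with N7 in the middle, N2 at one end and O5 at the other. N2 bears a formal negative charge, N7 bears a formal positive charge, and O5 bears no formal charge. Both links of the chain are drawn as double bonds.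

Which end meets which? Two bonds form. O5-C1 forms between the oxygen end of the chain and the carbon with the acetoxy group. N2-C3 forms between the nitrogen end of the chain and the carbon with the two methyl groups.

What happens to the bonds already there? C1-C3 drops to a single bond, and O5-N7 drops to a single bond. N2-N7 is drawn double on both sides of the arrow. The ester group stands outside the bonds that change.

What is new in the product? In `CC(=O)O[C@H:1]1[O:5][N:7]=[N:2][C:3]1(C)C` the two new bonds close a ring of five atoms, and the drawing carries no formal charges. C1 now bears two oxygens, O5 and that of the acetoxy group, and is drawn as a stereocentre. C3 now bears N2.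

Counted from the separated molecules: electronic energies, gas phase, geometries from B3LYP-D3(BJ)/def2-SVP throughout. 24.0 kcal/mol at B3LYP-D3(BJ)/def2-SVP, 27.4 kcal/mol at B3LYP-D3(BJ)/def2-TZVP: this step's barrier moves by +3.4 kcal/mol between the two. Eight of ten of the 75 steps of its class computed alike show a move between +3.0 kcal/mol and +4.0 kcal/mol, with a median of +3.5 kcal/mol: this step lies inside that span. For a next step of this class computed alike: add the class's median to the barrier at B3LYP-D3(BJ)/def2-SVP and allow for 0.5 kcal/mol: in eight of ten or more of these steps the sum lay that near the barrier at B3LYP-D3(BJ)/def2-TZVP. For this step too the sum came within the allowance: 27.5 kcal/mol, 0.1 kcal/mol from its barrier at B3LYP-D3(BJ)/def2-TZVP; taken as it is, the barrier at B3LYP-D3(BJ)/def2-SVP misses that at B3LYP-D3(BJ)/def2-TZVP by 3.4 kcal/mol; this step is one of the 75 steps counted.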